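Which bonds have to break in `CC[C:2]1=[CH:8][CH2:1][C:6](=[O:4])[C@@H:9]1C>>CC/[C:2]([CH:8]=[CH2:1])=[CH:9]\C.[C-:6]#[O+:4]`? C1-C6 and C9-C6, the two that tie the carbonyl carbon C6 into the ring. The step drawn here, read from left to right, is a cheletropic loss of carbon monoxide from a cyclic ketone to a diene. What do you start from? A five-membered cyclic ketone with one double bond in its ring. What do you end with? Two molecules: the open-chain diene `[CH2:1]=[CH:8]/[C:2](=[CH:9]/C)CC` and carbon monoxide `[C-:6]#[O+:4]`. In the ketone, C6 carries O4 and is bonded to C1, a methylene carbon, and to C9, a stereocentre bearing a methyl group and one hydrogen. C2 carries an ethyl group, and C8 one hydrogen. Which bonds are new on the product side? No new pair of atoms is joined. C1-C8 rises to a double bond, C2-C9 rises to a double bond, and C8-C2 drops to a single bond. C6-O4, a double bond in the ketone, is drawn triple in carbon monoxide, where C6 has a formal negative charge and O4 a formal positive one.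

The energies are electronic, in the gas phase; a reaction energy is the difference between the separate, relaxed molecules of the two sides; the geometries come from B3LYP-D3(BJ)/def2-SVP and stay the same at both levels. The reaction energy of this step is 30.0 kcal/mol at B3LYP-D3(BJ)/def2-SVP, 23.4 kcal/mol at B3LYP-D3(BJ)/def2-TZVP: the reaction energy shifts by -6.6 kcal/mol. Over 454 counted steps of this class, the shift has its median at -6.3 kcal/mol; -6.9 kcal/mol to -5.6 kcal/mol holds eight of ten; this step, one of those counted, lies inside that span. On a further step of the class, take 6.3 kcal/mol off the value at B3LYP-D3(BJ)/def2-SVP, and the result estimates its reaction energy at B3LYP-D3(BJ)/def2-TZVP, with a margin of 0.7 kcal/mol (how far the span above reaches from its median); what the margin covers is the shift's spread among the counted steps, not the error of either level. On this step: 30.0 kcal/mol less 6.3 kcal/mol gives 23.7 kcal/mol; the value computed at B3LYP-D3(BJ)/def2-TZVP is 23.4 kcal/mol, a gap of 0.3 kcal/mol, inside the margin.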